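`C[CH:2]=[N+:5]=[N-:7].Fc1cc(F)cc(C[C:1]#[CH:8])c1>>C[C@@H:2]1[N:5]=[N:7][C:1](Cc2cc(F)cc(F)c2)=[CH:8]1`

`[CH2:2]=[N+:5]=[N-:7].Fc1cc(F)cc(C[C:1]#[CH:8])c1>>Fc1cc(F)cc(C[C:1]2=[CH:8][CH2:2][N:5]=[N:7]2)c1`

The pair shown is made of two reactions of a single class: from left to right as drawn, a 1,3-dipolar cycloaddition of a diazo compound to an alkyne each time.

Both reactions use the same terminal alkyne on the left-hand side: C8 carries a hydrogen, and C1 carries a methylene link to a difluorophenyl ring. Its partner on that side is a diazo compound each time, with C2 bonded to the central nitrogen N5 and N5 bonded to the end nitrogen N7. As drawn, N5 has a plus charge and N7 a minus charge. The right-hand side of each reaction is one uncharged molecule with a ring of five atoms: C2, N5, N7, C1 and C8. It has two new bonds that the left-hand side lacks, C2-C8 and N7-C1. No bond is gone outright. C2-N5 drops to a single bond. C8-C1, drawn triple on the left-hand side, is drawn double on the right-hand side.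

The one group that is changed is on C2. In the methyl member, C2 of the diazo compound carries a methyl group and a hydrogen. In the hydrogen member, a second hydrogen replaces that methyl group. C2 is itself an atom whose bonds change, so the group is directly on a reacting atom. On the right-hand side of the methyl member, the methyl group is on the ring carbon C2, which holds the new bond to C8 and the single bond to N5.

Lower means more negative or less positive, and a lower member is named only where the two differ by more than 1.0 kcal/mol; only the medium changes; the reaction energies stay electronic and at B3LYP-D3(BJ)/def2-SVP; one definition serves both members: right-hand side less left-hand side, taken between the separate, relaxed molecules of the two sides; reactants and products keep their gas-phase structures, and the solvent model is applied to these in a single-point calculation.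

In the gas phase the methyl member shows a reaction energy of -57.4 kcal/mol, the hydrogen member one of -56.2 kcal/mol; the methyl member's reaction energy is the lower of the two, by 1.2 kcal/mol.

The reaction energies in a conductor-like polarizable continuum model of toluene are -57.7 kcal/mol (the methyl member) and -56.9 kcal/mol (the hydrogen member): too close to call, the difference being 0.8 kcal/mol.

Subtracting the methyl member's reaction energy from the hydrogen member's gives the energy of a formal exchange: the hydrogen member's reaction forwards, the methyl member's backwards.

The methyl member's reaction energy shifts by -0.3 kcal/mol between the gas phase and the conductor-like model of toluene; the hydrogen member's shifts by -0.7 kcal/mol; the difference reads +1.2 kcal/mol in the gas phase and +0.8 kcal/mol in the conductor-like model of toluene and so changes by 0.4 kcal/mol.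

For 329 pairs from 315 reactions of the class, 0.3 kcal/mol is the median size of a difference's change, 0.5 kcal/mol that of a reaction energy's shift; in eight pairs out of ten the change is 0.8 kcal/mol or less; 261 pairs can be ranked in the gas phase, and in the conductor-like model of toluene the ranking is unchanged in 241, reversed in none and lost, as too close, in 20; this pair is part of that count.

Looking ahead to the next pair of this class, take the difference in the conductor-like model of toluene to be its value in the gas phase: within 0.8 kcal/mol of that value eight times out of ten; in 241 of the 261 ranked pairs the lower member stays the same; for a single reaction energy the median shift is 0.5 kcal/mol, above the difference's 0.3 kcal/mol yet under two times that; what is measured is the change of medium, not the error of the continuum model.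

This pair's own difference changes by 0.4 kcal/mol between the two settings, within the rule's 0.8 kcal/mol; in the gas phase the lower reaction energy belongs to the methyl member; in the conductor-like model of toluene the call is too close.

How often such an estimate holds was counted on some computed cases of the class; for further cases it may hold less often.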